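Read from the drawn structures, the case is `c1(N2C(=O)[C@](C)(c3ccc(O)cc3)N(C2=O)C[CH:7]=[CH2:6])ccc(C#N)c(C(F)(F)F)c1.c1c([C:2]#[N+:3][O-:1])ccc(F)c1>>c1c(O)ccc(c1)[C@]1(C(N(c2ccc(c(C(F)(F)F)c2)C#N)C(N1C[C@H:7]1[O:1][N:3]=[C:2](c2ccc(cc2)F)[CH2:6]1)=O)=O)C`. In the substrate, C6 is a terminal methylene carbon and C7 carries one hydrogen and a methylene group. That methylene group ties C7 to a nitrogen of a five-membered ring with two carbonyl groups. The ring carbon beside that nitrogen bears a methyl group and a para-hydroxyphenyl group, and the other ring nitrogen bears an aryl ring with a cyano group and a trifluoromethyl group. In the fluorophenyl nitrile oxide, C2 bears a para-fluorophenyl ring and is triply bonded to N3. N3 carries a formal positive charge, and O1, bonded to N3, carries a formal negative charge.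

This is a cycloaddition of a nitrile oxide to a terminal alkene.

The drawing pairs the terminal C6 with C2 and the substituted C7 with O1, and C6-C2 and C7-O1 form. C6-C7 turns into a single bond, and C2-N3 is a double bond in the product. The product holds a new five-membered ring, and its substituted ring carbon is drawn with a defined configuration.

This leaves several questions open. How long are the two new contacts at the transition state, and how far has each bond changed there? Which partner gives up charge? How large is the barrier, and where does the step finish? A neural network potential named OrbMol v2 yielded energies and coordinates. The potential was fitted to ωB97M-V/def2-TZVPD. A small network trained on related steps at the potential's target DFT level corrected geometries and energies alike.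

The transition state has a C6-C2 length of 2.11 Å and C7-O1 at 2.31 Å at the transition state. For comparison, the product side has C6-C2 at 1.51 Å at the product end and C7-O1 at 1.44 Å at the product end of the path.

Distances alone leave the bonding unstated, and a second measure is needed. Wiberg bond orders and charges come from GFN2-xTB. The two new bonds show a C6-C2 bond order of 0.29 at the transition state and a C7-O1 bond order of 0.20. Beside them stand a C6-C7 bond order of 1.67, a C2-N3 bond order of 2.08 and an N3-O1 bond order of 1.35.

What of the charge between the two molecules? The substrate has given up electron density at the saddle point, and the fluorophenyl nitrile oxide has taken up electron density at the transition state.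

The remaining questions concern energy. Throughout, counting starts at the separated molecules, in gas-phase electronic energy.

How high, then, is this transition state? The calculation gives an 8.2 kcal/mol barrier. The path began from one initial conformer.

And where does the step finish? The computed result is an energy change of -51.4 kcal/mol, between the separated, relaxed molecules of the two sides.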